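`C[C:5](=O)[O:3]/[CH:4]=[CH:1]\[CH:7]=[N:8]\Cc1ccccc1>>C[C:5](=O)[N:8](Cc1ccccc1)/[CH:7]=[CH:1]\[CH:4]=[O:3]`

`C[C:5](=O)[O:3]/[CH:4]=[CH:1]\[CH:7]=[N:8]\c1cc(F)cc(F)c1>>C[C:5](=O)[N:8](c1cc(F)cc(F)c1)/[CH:7]=[CH:1]\[CH:4]=[O:3]`

Taken from left to right as drawn, the one reaction is a 1,5-shift of an acyl group from oxygen to nitrogen and so is the other.

One group separates the two structures: on N8 the benzyl member carries a benzyl group, and the 3,5-difluorophenyl member carries a 3,5-difluorophenyl group. The left-hand side of each reaction is an open chain with an acetyl group at one end: the carbonyl carbon of that group, C5, is bonded to O3, and the chain runs on through C4, C1 and C7 to N8. The right-hand side holds the chain of O3, C4, C1, C7 and N8 with the acetyl group at its other end: C5 is bonded to N8, and O3 is the oxygen of an aldehyde at C4. In both members N8-C5 forms and O3-C5 breaks. C7-C1 and C4-O3 are single bonds on the left-hand side and double bonds on the right-hand side; N8-C7 and C1-C4 are double bonds on the left-hand side and single bonds on the right-hand side. The changed group stands directly on N8, an atom whose bonds change, on both sides of each reaction. Its neighbour at N8 is C7 on the left-hand side, and C7 and C5 on the right-hand side. In the benzyl member a methylene carbon is bonded to N8, and the phenyl ring is attached to that carbon. In the 3,5-difluorophenyl member a ring carbon is bonded to N8, and the two fluorine atoms are on the ring, each meta to that carbon.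

Reaction energies are ranked with their signs, the more negative being the lower, and not ranked at 1.0 kcal/mol or less apart; the four reaction energies are electronic energies, computed at B3LYP-D3(BJ)/def2-SVP; one definition serves both members: right-hand side less left-hand side, taken between the reactant and the product, each at its lowest located minimum; the four numbers rest on the structures optimised in the gas phase. Taken in the gas phase, the reaction energy is -8.5 kcal/mol in the benzyl member's case and -3.5 kcal/mol in the 3,5-difluorophenyl member's, so that the benzyl member lies 5.0 kcal/mol lower. The benzyl member's reaction energy in a conductor-like polarizable continuum model of acetonitrile amounts to -10.0 kcal/mol, the 3,5-difluorophenyl member's to -6.5 kcal/mol; the benzyl member's reaction energy is the lower of the two, by 3.5 kcal/mol. Subtracting the benzyl member's reaction energy from the 3,5-difluorophenyl member's gives the energy of a formal exchange: the 3,5-difluorophenyl member's reaction forwards, the benzyl member's backwards. The step from the gas phase to the conductor-like model of acetonitrile changes the reaction energy of the benzyl member by -1.5 kcal/mol and that of the 3,5-difluorophenyl member by -3.0 kcal/mol: the difference goes from +5.0 kcal/mol to +3.5 kcal/mol, a change of 1.5 kcal/mol. From 147 reactions of this class 168 pairs were formed and counted: one reaction energy shifts by 2.0 kcal/mol and a pair's difference by 1.1 kcal/mol (median sizes); in eight pairs out of ten the difference changes by 2.2 kcal/mol at most; 107 pairs can be ranked in the gas phase, and in the conductor-like model of acetonitrile the ranking is unchanged in 82, reversed in 2 and lost, as too close, in 23; that count includes this pair. If a further pair from the class is to be judged, the difference in the gas phase serves as the estimate in the conductor-like model of acetonitrile, to within 2.2 kcal/mol eight times out of ten; the lower member stays the lower in 82 of 107 pairs that can be ranked; the 1.1 kcal/mol of a difference compares with 2.0 kcal/mol for a reaction energy on its own: larger, though not double; whether the continuum model is right in itself, these counts do not say. Held against that rule, this pair's difference changes by 1.5 kcal/mol, within the rule's 2.2 kcal/mol; the ranking is the same both times: the benzyl member lies lower in the gas phase and in the conductor-like model of acetonitrile.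

How often such an estimate holds was counted on some computed cases of the class; for further cases it may hold less often.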